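Start at the reactant end of the path, with the two partners as drawn: `Br[c:2]1nc[cH:6][n:4][n:7]1.C[Si](C)(C)C[C:9]#[CH:3]>>C[Si](C)(C)C[c:9]1[cH:6]cn[c:2](Br)[cH:3]1.[N:4]#[N:7]`. On the left stands `Br[c:2]1nc[cH:6][n:4][n:7]1`, a six-membered ring with three nitrogen atoms. C2 carries the bromine and is bonded to N7, N7 is bonded to N4, and N4 is bonded to C6, so C2 and C6 stand opposite each other in the ring. Its partner `[CH:3]#[C:9]C[Si](C)(C)C` is a terminal alkyne: C3 carries the hydrogen, and C9 carries the methylene group that holds the trimethylsilyl group. Reading across the arrow, C2-C3 and C6-C9 are the new bonds, C2-N7 and N4-C6 break, and N4 and N7 leave as dinitrogen. The bromine stays on C2 and the methylene group stays on C9, now in a pyridine ring of six atoms with one nitrogen.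

As drawn, from left to right, this step is a Diels-Alder reaction of a triazine or pyridazine with an alkyne in which dinitrogen leaves in the same kinetic step. From the saddle point the path followed at this level leads down to the aromatic ring and dinitrogen and passes the bicyclic adduct's geometry without stopping at a minimum.

What I want from the calculation is plain: how much it costs to get over the top, where the top lies, and in what sequence the four bonds drawn as forming or breaking change. Some ground rules for the numbers: unless something else is named, an energy here is an electronic energy at B3LYP-D3(BJ)/def2-SVP in the gas phase and a barrier is counted from the complex of the two partners. By bond order is meant the Wiberg bond order in the IAO basis.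

How high is the pass between the two partners and the new ring? The calculation gives a barrier of 27.4 kcal/mol in electronic energy above the complex of the two partners at B3LYP-D3(BJ)/def2-SVP in the gas phase. Next to it stands a barrier of 29.4 kcal/mol in electronic energy above the complex of the two partners at ωB97M-V/def2-TZVP//B3LYP-D3(BJ)/def2-SVP in the gas phase. Where does that saddle point lie? The transition state lies at 18% of the stretch of the path in which the bonds change. Is it early or late? Early or late is judged here by the bond orders: on average the four forming and breaking bonds have come 21% of their way at the transition state (early under 40%, late over 60%), which makes it early; the place on the way, in per cent of the stretch, is a second measure.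

Now take the alkyne carbons C3 and C9 and the ring carbons C2 and C6: at 25% of the stretch of the path in which the bonds change, the electronic energy at B3LYP-D3(BJ)/def2-SVP in the gas phase is 24.0 kcal/mol above the complex of the two partners, with C2-C3 at 1.98 Å (bond order 0.56), C6-C9 at 2.06 Å (0.50), C2-N7 at 1.41 Å (1.11), N4-C6 at 1.40 Å (1.16).

Do C2-C3 and C6-C9 change together, or one after the other? Along the path C2-C3 and C6-C9 change together. And the two bonds that break, C2-N7 and N4-C6? Along the path C2-N7 and N4-C6 change together. How do the bonds that form stand against the bonds that break? Along the path C2-N7 lags behind C2-C3, and along the path N4-C6 lags behind C6-C9. Take the two bonds at C2, C2-C3 and C2-N7: where on the path has each made its change? C2-C3 has made half of its change by 31% of the stretch of the path in which the bonds change, and C2-N7 has made half of its change by 64% of that stretch. As for the shape of the whole profile, the path runs in two stages through a single transition state, with no minimum between them.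

Then turn to N4 and N7, the two nitrogens that leave, and to the carbons of the new ring: at 98% of the stretch of the path in which the bonds change, the electronic energy at B3LYP-D3(BJ)/def2-SVP in the gas phase is 61.5 kcal/mol below the complex of the two partners, with C2-C3 at 1.42 Å (bond order 1.31), C6-C9 at 1.42 Å (1.31), C2-N7 at 2.27 Å (0.09), N4-C6 at 2.25 Å (0.10). From the point at 98% of that stretch the energy has 36.2 kcal/mol yet to fall to the minimum at the product end of the path. The step as drawn comes with a reaction energy of -97.7 kcal/mol in electronic energy between the minima at the two ends of the path at B3LYP-D3(BJ)/def2-SVP in the gas phase.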